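Let us start with what is drawn. The reactant is `C[C:2](=[O:6])[O:5][CH2:3][CH2:7]CCl`, an acetate ester. Its carbonyl carbon C2 carries a methyl group, the carbonyl oxygen O6 and the ester oxygen O5. O5 is bonded to the methylene carbon C3, and C3 is bonded to C7. C7 carries the hydrogen H7 and a chloromethyl group. The products are `CC(=O)O` and `C=CCCl`.

Now the bookkeeping. H7-O6 forms. H7-C7 breaks, and C3-O5 breaks. C7-C3 rises to a double bond. Inside the acetate, O5-C2 rises to a double bond and C2-O6 drops to a single bond. The atoms C2, O6, H7, C7, C3 and O5 close a ring of six atoms at the transition state.

What would one expect from the drawing alone? The forecaster reasoned that the chloromethyl group on C7 pulls density away by induction and does not conjugate with the new double bond. It reasoned that the group should therefore help neither the positive character growing on C3 nor the release of H7, though it was mistaken about H7, which such an inductive pull makes more acidic. The forecaster expected the barrier to sit slightly above that of an unsubstituted ester of this kind, and it expected no help from a terminal, unconjugated alkene product. On the sequence, the forecaster judged C3-O5 to be the weakest of the changing bonds, so it expected C3-O5 to stretch while H7 would still sit mostly on carbon. The forecaster argued that the ester bond should be substantially broken before the saddle, so it expected a late transition state. It pictured a smooth path over one saddle, so the bonds should change in one stage.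

Before we walk the path, two conventions. On energies, what follows is electronic energy at B3LYP-D3(BJ)/def2-SVP in the gas phase wherever nothing else is named, with each barrier counted from the minimum at the reactant end of the path. On bonding, by bond order is meant the Wiberg bond order in the IAO basis, by charge the IAO charge.

We begin at the reactant end and look at how close H7 stands to O6 and how the two breaking bonds look there. 1% into the stretch of the path in which the bonds change, the electronic energy at B3LYP-D3(BJ)/def2-SVP in the gas phase stands at 18.1 kcal/mol above the minimum at the reactant end of the path; H7-O6 is 1.82 Å long (bond order 0.04), H7-C7 is 1.09 Å long (0.87), C3-O5 is 1.54 Å long (0.88).

Next we go on to the top of the profile and look at the same three bonds again, with an eye on where H7 stands between C7 and O6. 49% into that stretch the energy stands at 48.5 kcal/mol; H7-O6 is 1.23 Å long (bond order 0.42), H7-C7 is 1.39 Å long (0.40), C3-O5 is 1.93 Å long (0.42).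

Where is the saddle on this stretch? The transition state lies at 49% of the stretch of the path in which the bonds change. On its position, the blind forecast that the transition state would be late does not hold: judged by how far the bond changes have come, the transition state is central.

Do the two breaking bonds and the new one go one by one? For the pair that breaks, at the transition state, H7-C7 and C3-O5 are about equally far along. For the ester bond and the new bond to hydrogen, C3-O5 and H7-O6 are about equally far along at the transition state. The sequence along the path: the blind forecast that C3-O5 would change before H7-O6 along the path stays open: the calculation does not settle it. The forecast that the path would run in one stage holds: along the path the bonds change in one stage.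

That leaves the height of the climb. The path's own top corresponds to a barrier of 48.5 kcal/mol in electronic energy above the minimum at the reactant end of the path at B3LYP-D3(BJ)/def2-SVP in the gas phase. A second calculation on the same geometries yields a barrier of 52.2 kcal/mol in electronic energy above the minimum at the reactant end of the path at ωB97M-V/def2-TZVP//B3LYP-D3(BJ)/def2-SVP in the gas phase. As for the number, the blind forecast of 44.0 kcal/mol for the barrier in electronic energy above the minimum at the reactant end of the path at B3LYP-D3(BJ)/def2-SVP in the gas phase came out 4.5 kcal/mol too low.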